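Begin with me at the reactant end of the path, and read the left side of this reaction as drawn: `c1ccc([CH:5]=[N+:9]=[N-:4])cc1.C1COC([C:8]#[CH:1])O1>>c1ccc([C@@H:5]2[N:9]=[N:4][CH:1]=[C:8]2C2OCCO2)cc1`. The step drawn here, read from left to right, is a 1,3-dipolar cycloaddition of a diazo compound to an alkyne.

You have two molecules on the left. In one, a phenyl ring carries C5, and C5 bears a hydrogen and a double bond to N9. N9 is doubly bonded in turn to N4, and you can see the formal charges in the drawing: plus on N9, minus on N4. In the other molecule, C8 and C1 share a triple bond. C1 bears a hydrogen, and C8 bears a five-membered ring with two oxygen atoms.

Now read the right side. Two bonds form, C5-C8 and N4-C1. C5, N9, N4, C1 and C8 are now the five atoms of a new ring. C5-N9 drops to a single bond. C8-C1, drawn triple on the left, stands as a double bond on the right. C5 still holds the phenyl ring and its hydrogen, C8 still holds the ring with the two oxygen atoms, and C1 still holds its hydrogen. Both of those outer rings are drawn alike on the two sides. That is what you can read from the drawing, and the rest has to come from the calculation.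

For the numbers from here on, here the level is B3LYP-D3(BJ)/def2-SVP in the gas phase, energies are told in electronic energy and a barrier is measured from the complex of the two partners, save where something else is named. Also, bond orders are Wiberg bond orders in the IAO basis.

Take the pairs of atoms that the new bonds join. How far apart do C5 and C8 stand, and N4 and C1? At 3% of the stretch of the path in which the bonds change, the electronic energy at B3LYP-D3(BJ)/def2-SVP in the gas phase is 9.4 kcal/mol above the complex of the two partners, with C5-C8 at 2.58 Å (bond order 0.07), N4-C1 at 2.58 Å (0.07).

How high is the barrier to making the new ring? The calculation finds a barrier of 16.0 kcal/mol at B3LYP-D3(BJ)/def2-SVP in the gas phase, in electronic energy, above the complex of the two partners, and beside it a barrier of 17.9 kcal/mol at ωB97M-V/def2-TZVP//B3LYP-D3(BJ)/def2-SVP in the gas phase, in electronic energy, above the complex of the two partners.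

Where does the transition state lie? The transition state lies at 33% of the stretch of the path in which the bonds change. And how far have the bond changes come there? Judged by how far the bond changes have come at the transition state, 27% on average (under 40% early, over 60% late), the transition state is early; the per cent of the stretch says where it lies on the way, which is another measure. The path has a single stage.

Keep your eye on C5-C8 and N4-C1 as you move on along the path. At 49% of the stretch of the path in which the bonds change, the electronic energy at B3LYP-D3(BJ)/def2-SVP in the gas phase is 11.6 kcal/mol above the complex of the two partners, with C5-C8 at 2.05 Å (bond order 0.53), N4-C1 at 2.10 Å (0.50).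

Now, the point at 49% of that stretch is not the path's end: its energy stands 57.5 kcal/mol above the minimum at the product end of the path. The step has a reaction energy of -45.9 kcal/mol at B3LYP-D3(BJ)/def2-SVP in the gas phase, in electronic energy, between the minima at the two ends of the path.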